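`[BH3-:9][NH3+:6].C/[CH:8]=[N:4]/C>>[BH2:9][NH2:6].C[CH2:8][NH:4]C`

`[BH3-:9][NH3+:6].C/[N:4]=[CH:8]/c1ccncc1>>[BH2:9][NH2:6].C[NH:4][CH2:8]c1ccncc1`

Read from left to right, both reactions drawn here are of one class: each is a transfer of two hydrogens from an amine borane to an imine.

Same in both: the hydrogen source is ammonia borane, drawn with a negative charge on B9 and a positive charge on N6, and with B9 bonded to N6. H9 is one of the three hydrogens on B9, and H6 is one of the three hydrogens on N6. The imine partner also keeps its core: C8 is double-bonded to N4, carries one hydrogen, and N4 carries a methyl group. In the methyl member and the 4-pyridyl member alike, two bonds form and two break. H6-N6 breaks and H6-N4 forms; B9-H9 breaks and H9-C8 forms. C8-N4 drops to a single bond. The one change is the group on C8: a methyl group in the methyl member, a 4-pyridyl ring in the 4-pyridyl member. That group sits directly on an atom that gains a bond, and it is next to N4. The pyridine ring has six atoms, and its nitrogen stands opposite the carbon carrying the link. Products: both members give aminoborane, with two hydrogens each on B9 and N6. Each also gives a secondary amine, with the former H6 on N4 and the former H9 on C8.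

The barriers are told in electronic energy, in the gas phase; the geometries come from B3LYP-D3(BJ)/def2-SVP for both levels; either member's barrier starts from the separated molecules; which barrier is the lower is said only for gaps over 1.0 kcal/mol.

At B3LYP-D3(BJ)/def2-SVP, the methyl member has a barrier of 5.2 kcal/mol and the 4-pyridyl member one of 6.8 kcal/mol; between the two lies a gap of 1.6 kcal/mol, the methyl member being the lower.

The methyl member's barrier stands at 9.7 kcal/mol and the 4-pyridyl member's at 11.0 kcal/mol at B3LYP-D3(BJ)/def2-TZVP: the methyl member has the lower one, by 1.3 kcal/mol.

With the change of level the methyl member's barrier moves by +4.5 kcal/mol and the 4-pyridyl member's by +4.2 kcal/mol; the gap between the two, counted as the 4-pyridyl member's barrier less the methyl member's, changes from +1.6 kcal/mol to +1.3 kcal/mol, by 0.3 kcal/mol.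

With 77 pairs of 79 reactions of this class counted, barriers move by 4.7 kcal/mol in the median, gaps by 0.4 kcal/mol, each taken without its sign; in eight of ten pairs the gap moves by 0.9 kcal/mol at most; of the 45 pairs whose gap is called at B3LYP-D3(BJ)/def2-SVP, the order is kept at B3LYP-D3(BJ)/def2-TZVP by 36, turned round by none and too close to call for 9; this pair is one of those counted.

For a further pair of this class, the gap at B3LYP-D3(BJ)/def2-TZVP is usually found within 0.9 kcal/mol of the gap at B3LYP-D3(BJ)/def2-SVP; against a gap's 0.4 kcal/mol, a barrier's own median move is 4.7 kcal/mol: twice as much or more; these numbers leave aside how near either level comes to the truth.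

For this pair the gap's move is 0.3 kcal/mol: within the 0.9 kcal/mol of eight in ten; the order of the two holds, with the methyl member the lower at B3LYP-D3(BJ)/def2-SVP as at B3LYP-D3(BJ)/def2-TZVP.

How often such an estimate holds was counted on some computed cases of the class; for further cases it may hold less often.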